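`[Cl:9][c:5]1cc(Cl)c[cH:7][c:8]1-[n:6]1[c:2]([c:1](CC)c(C(NN2CCCCC2)=O)[n:3]1)-[c:4]1sc(c[cH:10]1)C#Cc1ccc(C(F)(F)F)cc1`

The moving part is the chlorinated benzene ring joined through N6-C8 to the pyrazole. `[Cl:9][c:5]1cc(Cl)c[cH:7][c:8]1-[n:6]1[c:2]([c:1](CC)c(C(NN2CCCCC2)=O)[n:3]1)-[c:4]1sc(c[cH:10]1)C#Cc1ccc(C(F)(F)F)cc1` The step is a turn around the bond between two aromatic rings, through the flat form. The pyrazole also carries an ethyl group on C1 and, on the carbon beside N3, a carbonyl group linked through a further nitrogen to the piperidine nitrogen. The thiophene on C2 runs out through an alkyne to a benzene ring bearing a trifluoromethyl group. Around N6-C8, C2 bears an aryl ring, N3 is bare, C5 bears a chlorine and C7 bears a hydrogen. The source of structures and energies is OrbMol v2, which is a neural network potential.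

The forecaster reasoned from the drawing alone. The chlorine was taken to avoid the lone pair of N3 while the thienyl ring blocked the other side, and the weak conjugation across a nitrogen-aryl bond could not hold the rings flat. The forecaster therefore expected a strong twist at the start, held short of perpendicular by the slack that a single ortho chlorine left and by the lean of the neighbouring aryl faces. In the flat form the chlorine was pictured pressed against that lone pair, a contact relieved by opening the angles at C8 and N6. On the other side H7 was seen running into the thienyl ring, which could turn and bend to escape part of the clash. The forecaster then added the chlorine side to the somewhat dearer thienyl side, took off a little for conjugation regained, and settled on a barrier.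

The forecast's picture of the passage can now be set beside the calculated path. At the saddle point C2 faces C7 and N3 faces C5. A second flat form, C2 beside C5, was left out. The twist of one ring against the other goes from about 75° at the start to 1° at the saddle and to about 75° at the end. For the twist at the start the forecast came to 65°, about 10° too narrow. The dihedral angle C2-N6-C8-C5 is 178° at the saddle. Where C2 passes C7, the nearest approach is C4···H7 at 2.21 Å, and where N3 passes C5, the nearest approach is N3···Cl9 at 2.82 Å. At the start the angle C2-N6-C8 is 128°, at the transition state 131°, at the end 127°. The group joined through C2-C4 turns as well.

The zero is the first minimum, in gas-phase electronic energy, where nothing else is named. The calculation returns a 9.8 kcal/mol barrier in electronic energy. The barrier belongs to a single starting conformer. For the barrier in electronic energy the forecast was 10.0 kcal/mol, 0.2 kcal/mol too high. The same passage carries a barrier of 10.7 kcal/mol in free energy at 298 K, Grimme's treatment of low modes. The end minus the start comes to 0.5 kcal/mol in electronic energy, and the two count as level. The free energy of the step at 298 K comes to 0.2 kcal/mol. The potential approximates ωB97M-V/def2-TZVPD.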